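`C[SiH:6](C)[CH2:1][CH:8]=[O:5]`

What does putting a 3,5-difluorophenyl group on C8, in place of the hydrogen, do to this silicon shift?

Start with the bonds to be made and broken: in `C[SiH:6](C)[CH2:1][CH:8]=[O:5]>>C[SiH:6](C)[O:5][CH:8]=[CH2:1]`, Si6-O5 forms and Si6-C1 breaks. Between those two ends of the molecule, C1-C8 rises to a double bond and C8-O5 drops to a single bond. Read the drawing once through. Si6 carries two methyl groups and a hydrogen, and these stay on it. It starts on the methylene carbon C1 and ends on the oxygen O5.

Now the change. The second reaction is `C[SiH:6](C)[CH2:1][C:8](c1cc(F)cc(F)c1)=[O:5]>>C[SiH:6](C)[O:5][C:8](c1cc(F)cc(F)c1)=[CH2:1]`. The same bonds change here, and the one new thing is the group on C8, where the hydrogen stood. C8 makes or breaks no bond of its own in this step. It is the atom between C1 and O5, and those two are the atoms that lose and gain a bond to Si6. The group therefore sits next to both of them.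

That leaves three questions. Does a group in this place alter the barrier? What happens to the two bonds at Si6, which it does not touch directly? And where does the step end?

Take the barrier. For all the energies below, the level is ωB97M-V/def2-TZVP//B3LYP-D3(BJ)/def2-SVP in the gas phase and the energies are given in electronic energy, unless something else is named; a barrier is counted from the reactant at its lowest located minimum. In the calculation, going from the hydrogen member to the 3,5-difluorophenyl member lowers the barrier in electronic energy above the reactant at its lowest located minimum at ωB97M-V/def2-TZVP//B3LYP-D3(BJ)/def2-SVP in the gas phase by 1.9 kcal/mol, from 31.8 kcal/mol to 29.9 kcal/mol.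

Next, the transition state of each member. To follow how far a bond has come, note that bond orders are Wiberg bond orders in the IAO basis, at B3LYP-D3(BJ)/def2-SVP. The group's neighbours C1 and O5 are the atoms to watch, and each of them has one bond to Si6. Which of those two bonds has come further in the hydrogen member? The calculation has a clear answer: Si6-C1 and Si6-O5 are about equally far along at the transition state of the hydrogen member. And with the new group on C8? Here, at the transition state of the 3,5-difluorophenyl member, Si6-C1 and Si6-O5 are about equally far along. Where along the step does each saddle point stand? For this, the transition state is central in both members. Setting the two structures side by side, the two members are about the same in the Si6-O5 distance, the Si6-C1 distance, the mean share of their change in bond order that the two forming and breaking bonds have made and the synchronicity, all at the transition state.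

Now the end of the step, where Si6 sits on O5 in `C=CO[SiH](C)C` and `C=C(O[SiH](C)C)c1cc(F)cc(F)c1`. Between these two products and their reactants, the reaction energy in electronic energy between the separate, relaxed molecules of the two sides at ωB97M-V/def2-TZVP//B3LYP-D3(BJ)/def2-SVP in the gas phase for the 3,5-difluorophenyl member, -9.2 kcal/mol, is higher than that for the hydrogen member, -11.5 kcal/mol.

A last look at the barrier lets you judge for yourself how far the effect hangs on the method. With the method that gave the geometries, the barrier in electronic energy above the reactant at its lowest located minimum at B3LYP-D3(BJ)/def2-SVP in the gas phase for the hydrogen member, 35.0 kcal/mol, is higher than that for the 3,5-difluorophenyl member, 33.1 kcal/mol.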